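Which bonds have to be made and broken in `COC(=O)[C:3]#[N+:8][S-:9].C1CC[C:6](=[O:2])C1>>COC(=O)[C:3]1=[N:8][S:9][O:2][C:6]12CCCC2`, and what barrier does the step carry?

The step drawn here, read from left to right, is a 1,3-dipolar cycloaddition of a nitrile sulfide to a carbonyl group. This way round is one of two ways in which these two partners could add; calculation alone does not settle which way such partners take in an experiment.

Two bonds form: C3-C6, from the carbon end of the nitrile sulfide to the carbonyl carbon, and S9-O2, from its sulfur end to the carbonyl oxygen. No atom leaves either partner. C3-N8 drops from a triple to a double bond, and C6-O2 drops to a single bond. In the nitrile sulfide `COC(=O)[C:3]#[N+:8][S-:9]`, C3 carries the methyl ester group and is triply bonded to N8, which bears the formal positive charge; N8 is bonded to S9, which bears the formal negative charge. Its partner `[O:2]=[C:6]1CCCC1` is cyclopentanone, a five-membered carbocycle in which the carbonyl carbon C6 stands between two methylene groups. The product `COC(=O)[C:3]1=[N:8][S:9][O:2][C:6]12CCCC2` holds a new five-membered ring of C3, N8, S9, O2 and C6, and both formal charges are gone. C6 is now a spiro centre shared with the carbocycle, and S9 bears N8 and O2.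

Gas phase, electronic energies, barriers from the separated molecules; the geometries come from B3LYP-D3(BJ)/def2-SVP. This step's barrier reads 17.5 kcal/mol at B3LYP-D3(BJ)/def2-SVP and 20.8 kcal/mol at B3LYP-D3(BJ)/def2-TZVP, a move by +3.3 kcal/mol. Computed alike, 52 steps of its class show a median move of +3.3 kcal/mol; eight of ten of those steps lie between +2.4 kcal/mol and +4.2 kcal/mol: this step lies inside that span. The B3LYP-D3(BJ)/def2-TZVP barrier of a next step computed alike is estimated from its B3LYP-D3(BJ)/def2-SVP barrier by adding the class's median, and 0.9 kcal/mol is the allowance: the sum lay that near in eight of ten or more of the steps counted. Left as they are, this step's two barriers are 3.3 kcal/mol apart; the sum with the median is 20.8 kcal/mol, 0.0 kcal/mol the distance left: within the allowance. This step does not belong to the 52 steps counted.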